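Look at this step the way the forecaster saw it, with nothing but the structures: `C1CC1[C:6](/[CH:9]=[CH:7]\[CH3:2])=[O:3]>>C1CC1/[C:6](=[CH:9]/[CH:7]=[CH2:2])[OH:3]`. Straight away the forecaster thought that turning a ketone into an enol should cost energy. Now read the drawing with me. What do you have on the left? C2 is a methyl carbon carrying H2, and it stands on C7. C7 is double-bonded to C9, C9 is joined to C6, and C6 carries the three-membered ring and the double bond to O3. What changes on the way to the right? H2-C2 breaks and H2-O3 forms. C2-C7 rises to a double bond, C9-C6 rises to a double bond, C7-C9 drops to a single bond and C6-O3 drops to a single bond.

As drawn, from left to right, this step is a [1,5] sigmatropic shift of hydrogen from a methyl group, cis to the carbonyl group, to the oxygen of an enone or enal, giving a dienol.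

So what did the forecaster make of that? The forecaster reasoned that losing the strong carbon-oxygen double bond would outweigh the conjugation gained across the diene, and it expected a clearly uphill step. What about the barrier? The forecaster pictured a tight ring with H2 roughly shared between carbon and oxygen. It reasoned that the carbon-hydrogen bond would have to be largely broken with the new framework only partly formed, and it judged the barrier from that picture. What should the transition state look like? The forecaster concluded that an uphill step should have a late transition state. It expected H2-C2 to be clearly stretched there. It expected H2-O3 to be fairly short there but still longer than in the finished hydroxyl group.

Now take the calculation, one question at a time. You need the ground rules for the energies. What follows is electronic energy at ωB97M-V/def2-TZVP on geometries from B3LYP-D3(BJ)/def2-SVP in the gas phase, with each barrier counted from the reactant at its lowest located minimum, wherever nothing else is named. How high is the climb? The computed answer is a barrier of 31.1 kcal/mol in electronic energy above the reactant at its lowest located minimum at ωB97M-V/def2-TZVP//B3LYP-D3(BJ)/def2-SVP in the gas phase. The blind forecast of 40.0 kcal/mol for the barrier in electronic energy above the reactant at its lowest located minimum at ωB97M-V/def2-TZVP//B3LYP-D3(BJ)/def2-SVP in the gas phase was 8.9 kcal/mol too high. And where does the step end? It ends with an 11.7 kcal/mol reaction energy in electronic energy between the reactant and the product, each at its lowest located minimum at ωB97M-V/def2-TZVP//B3LYP-D3(BJ)/def2-SVP in the gas phase.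

What kind of stationary point sits at the top? The optimised structure has a single imaginary frequency of 1778i cm-1. Which atoms move in that mode? Of the stretching of the two forming and breaking bonds in the imaginary mode, H2-O3 makes up 54%.

Take the carbon side of the moving hydrogen. You start from H2-C2 measuring 1.09 Å at the reactant end of the path, and then comes H2-C2 measuring 1.40 Å at the transition state. The forecast of 1.42 Å for H2-C2 was 0.02 Å too long, which counts as a hit. Over on the oxygen side you find H2-O3 measuring 1.24 Å. The forecast of 1.22 Å for H2-O3 was 0.02 Å too short, which counts as a hit. The path closes with H2-O3 measuring 0.97 Å at the product end of the path.

Lengths are one thing, but how far have the bonds come in electronic terms? Here you need one more convention. Bond orders are Wiberg bond orders in the IAO basis and charges are IAO charges, at B3LYP-D3(BJ)/def2-SVP. Around the moving hydrogen you find an H2-O3 bond order of 0.42 at the transition state and an H2-C2 bond order of 0.43. On the carbon chain you find a C2-C7 bond order of 1.39 and a C9-C6 bond order of 1.34, the pair drawn double on the right. The other pair, drawn double on the left, comes with a C7-C9 bond order of 1.44 and a C6-O3 bond order of 1.39.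

Does the charge on the hydrogen move along the way? You start from H2 with a charge of 0.17 e at the reactant end of the path and arrive at H2 with a charge of 0.27 e at the transition state. And the oxygen? You have O3 with a charge of -0.45 e at the reactant end of the path and O3 with a charge of -0.45 e at the transition state.

Now set each bond against its own two ends. H2-O3 has covered 51% of the way to its product bond order, and H2-C2 has covered 56% of the way to its product bond order. H2-C2 and H2-O3 are about equally far along at the transition state. The two forming and breaking bonds have made 54% of their change in bond order on average at the transition state. So what kind of transition state is this? The blind forecast that the transition state would be late does not hold: this is a central transition state.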